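`COB(OC)[C:1]1=[CH:7][C@H:9]2[O:4][C:6](=O)[C@:3]1(F)[CH:8]=[CH:5]2`

A fluorine atom on the bridgehead C3 and a dimethoxyboryl group on C1, the alkene carbon bonded to C3, are the groups at or beside the reacting atoms in this step: `COB(OC)[C:1]1=[CH:7][C@H:9]2[O:4][C:6](=O)[C@:3]1(F)[CH:8]=[CH:5]2>>O=[C:6]=[O:4].COB(OC)[c:1]1[c:3](F)[cH:8][cH:5][cH:9][cH:7]1`. As drawn, from left to right, this step is a retro-Diels-Alder loss of carbon dioxide from the bicyclic adduct of a 2-pyrone and an alkyne. The reactant is a bicyclic lactone with two bridgehead carbons, C3 and C9, linked by three bridges of two atoms each. One bridge is the lactone unit, in which C6 carries a carbonyl oxygen and is bonded to C3, while the ring oxygen O4 is bonded to C9. The second bridge is the C1-C7 double bond, with the boron on C1 and a hydrogen on C7. The third is the C8-C5 double bond, with a hydrogen on each carbon. C3 is a quaternary carbon whose neighbours are fluorine, C1, C8 and C6; C9 carries a hydrogen and is bonded to C7, C5 and O4. Two bonds break as drawn: C3-C6 and C9-O4. O4-C6 rises to a double bond, and the lactone bridge leaves as carbon dioxide, with C6 doubly bonded to both its oxygens. The six carbons C1, C3, C8, C5, C9 and C7 now form a benzene ring, in which C3 bears the fluorine, C1 the boron and C9 a hydrogen. Gas phase, electronic energies, barriers from the reactant at its lowest located minimum; the geometries come from B3LYP-D3(BJ)/def2-SVP. From B3LYP-D3(BJ)/def2-SVP to ωB97M-V/def2-TZVP this step's barrier goes from 13.3 kcal/mol to 18.5 kcal/mol: by +5.2 kcal/mol. Over 357 steps of the class, computed alike, that change has a median of +4.8 kcal/mol; its middle eight tenths run from +4.3 kcal/mol to +5.3 kcal/mol: this step lies inside that span. Take the barrier at B3LYP-D3(BJ)/def2-SVP of a next step computed alike and add the median of its class; the barrier at ωB97M-V/def2-TZVP should lie within 0.5 kcal/mol of that: of the steps counted, eight of ten or more bear that out. Left as it stands, this step's 13.3 kcal/mol at B3LYP-D3(BJ)/def2-SVP lies 5.2 kcal/mol from its barrier at ωB97M-V/def2-TZVP; adding the median gives 18.1 kcal/mol and leaves 0.4 kcal/mol: within the allowance. The 357 steps counted include this step.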